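Which bonds change, and between which labelled atoms, in the step `C/C(C1OCCO1)=[C:2]1/[CH2:8][C:1](=O)[O:9]1>>CC(C1OCCO1)=[C:2]=[CH2:8].O=[C:1]=[O:9]`?

The step drawn here, read from left to right, is a loss of carbon dioxide from a 4-alkylidene beta-lactone to an allene.

The bonds to break are C8-C1 and O9-C2. C8-C2 rises to a double bond, and C1-O9 rises to a double bond. The reactant `C/C(C1OCCO1)=[C:2]1/[CH2:8][C:1](=O)[O:9]1` has a four-membered ring of C2, C8, C1 and O9. C1 is the carbonyl carbon of this ring, bonded to an exocyclic oxygen by a double bond and to the ring atoms O9 and C8. C8 is a methylene carbon with two hydrogens, lying between C1 and C2. C2 bears no hydrogen; outside the ring it has a double bond to an unlabelled carbon. That carbon carries a methyl group and a dioxolane ring, attached through the acetal carbon that stands between the two oxygens of the dioxolane. In the allene `CC(C1OCCO1)=[C:2]=[CH2:8]`, C2 has two neighbours: the unlabelled carbon and C8, a terminal methylene end. In the second product, `O=[C:1]=[O:9]`, C1 carries two oxygens, its carbonyl oxygen and O9.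

The geometries are those optimised in the gas phase, and a solvent model enters by single-point energies on them; the barriers told here are electronic energies, all at B3LYP-D3(BJ)/def2-SVP; every barrier is taken from the reactant at its lowest located minimum. This step's barrier is 46.4 kcal/mol in the gas phase and 42.5 kcal/mol in a conductor-like polarizable continuum model of acetonitrile, a shift of -3.9 kcal/mol with the change of medium. In the class as counted, 60 steps, the median shift of the barrier is -2.1 kcal/mol; eight of ten lie between -3.6 kcal/mol and -0.5 kcal/mol; this step is one of the counted; it lies below that span. With a further step of the class in view, take 2.1 kcal/mol off its barrier in the gas phase to estimate the one in the conductor-like model of acetonitrile, the margin being 1.6 kcal/mol (so far does the span reach from its median); the margin takes up the spread of the shift: how near a continuum model comes to a real solvent is another matter; with 1.6 kcal/mol of margin on 2.1 kcal/mol, eight cases of ten share the sign of the shift, while its size runs from -3.6 kcal/mol to -0.5 kcal/mol. This step's barrier by the rule is 46.4 kcal/mol less 2.1 kcal/mol, which is 44.3 kcal/mol; computed in the conductor-like model of acetonitrile, the barrier is 42.5 kcal/mol, a distance of 1.8 kcal/mol, outside the margin; with nothing taken off the gap would be 3.9 kcal/mol.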